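`[CH:7]#[N+:5][S-:4].C[C:9](C)=[CH:1]c1c(F)c(F)c(F)c(F)c1F>>C[C:9]1(C)[CH:7]=[N:5][S:4][C@@H:1]1c1c(F)c(F)c(F)c(F)c1F`

`[CH:7]#[N+:5][S-:4].CN(C)C(=O)[CH:1]=[C:9](C)C>>CN(C)C(=O)[C@@H:1]1[S:4][N:5]=[CH:7][C:9]1(C)C`

Each of the two reactions drawn here, read from left to right, is a 1,3-dipolar cycloaddition of a nitrile sulfide to an alkene.

The single change between the two structures is the group on C1. The pentafluorophenyl member has a pentafluorophenyl ring there, attached through one ring carbon, with fluorine on each of the other five ring carbons; the dimethylcarbamoyl member has a dimethylcarbamoyl group there, attached through its carbonyl carbon, with two methyl groups on its nitrogen. The nitrile sulfide is the same molecule in both members: C7 carries one hydrogen and a triple bond to N5, N5 bears a formal positive charge, and S4, attached to N5, bears a formal negative charge. In each alkene, C9 carries two methyl groups and a double bond to C1, and C1 carries one hydrogen besides the changed group. In both members, C7-C9 forms and S4-C1 forms. The C9-C1 double bond drops to a single bond, and the C7-N5 triple bond appears as a double bond in the product. The changed group sits directly on C1, an atom that gains a bond, and C9 is its neighbour. Each product is a neutral five-membered ring holding one sulfur, one nitrogen and three carbons. Its atoms run in the order S4, N5, C7, C9, C1 and back to S4. C1 is drawn as a stereocentre bearing hydrogen, the changed group, S4 and C9.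

For either member a barrier is the height above the separated molecules; the numbers compared are electronic energies in the gas phase; the energies at both levels rest on the geometries optimised at B3LYP-D3(BJ)/def2-SVP; at 1.0 kcal/mol or less a gap counts as too close to call.

At B3LYP-D3(BJ)/def2-SVP one finds a barrier of 5.6 kcal/mol for the pentafluorophenyl member and of 4.6 kcal/mol for the dimethylcarbamoyl member: the two lie 1.0 kcal/mol apart, too close to call.

At ωB97M-V/def2-TZVP, the pentafluorophenyl member has a barrier of 11.8 kcal/mol and the dimethylcarbamoyl member one of 10.2 kcal/mol; the gap is 1.6 kcal/mol, and the lower barrier is the dimethylcarbamoyl member's.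

The barriers move by +6.2 kcal/mol for the pentafluorophenyl member and by +5.6 kcal/mol for the dimethylcarbamoyl member between B3LYP-D3(BJ)/def2-SVP and ωB97M-V/def2-TZVP; taken as the dimethylcarbamoyl member's barrier less the pentafluorophenyl member's, the gap is -1.0 kcal/mol at B3LYP-D3(BJ)/def2-SVP and -1.6 kcal/mol at ωB97M-V/def2-TZVP, a move of 0.6 kcal/mol.

For the 522 pairs counted in this class, which 364 reactions make up, the same change of level moves a barrier by 5.1 kcal/mol in the median and a pair's gap by 0.4 kcal/mol, sizes without sign; eight of ten gaps move by 0.8 kcal/mol or less; the order that is called at B3LYP-D3(BJ)/def2-SVP, in 284 pairs, stands at ωB97M-V/def2-TZVP in 243, is turned round in none and is too close to call in 41; the count holds this pair too.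

Turning to a further pair of the class, the gap at ωB97M-V/def2-TZVP is estimated as the gap at B3LYP-D3(BJ)/def2-SVP, plus or minus 0.8 kcal/mol in eight cases of ten; a single barrier is another matter: its median move, 5.1 kcal/mol, is at least twice the gap's, 0.4 kcal/mol; how true either level is lies outside these numbers.

With 0.6 kcal/mol, the move of this pair's gap lies within the 0.8 kcal/mol that eight of ten keep; and an order that cannot be called at B3LYP-D3(BJ)/def2-SVP is called at ωB97M-V/def2-TZVP: the lower barrier is the dimethylcarbamoyl member's.

How often such an estimate holds was counted on some computed cases of the class; for further cases it may hold less often.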